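What does this one step cost, and where does it end? I start from the drawing: `CC[C@@:7]1([Se@:2](C)=[O:3])CCCC[CH2:8]1>>CC[C:7]1=[CH:8]CCCC1.C[Se:2][OH:3]`. The step drawn here, read from left to right, is a selenoxide syn elimination.

I read the left side. It holds a six-membered carbon ring. C7 is a ring carbon and carries an ethyl group and Se2. Se2 carries a methyl group and a double bond to O3. C8 is the ring neighbour of C7, and C8 carries H8. Now the right side. The ring stays, with C8-C7 drawn as a double bond. The small molecule keeps Se2, its methyl group and O3, and the former H8 is now bonded to O3. So the bookkeeping is settled. H8-O3 forms. H8-C8 breaks. C7-Se2 breaks. C8-C7 rises to a double bond, and Se2-O3 drops to a single bond.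

That leaves the open questions. How long are these bonds at the saddle point? Does H8 leave C8 and reach O3 in one motion? Where does the charge go? I take them in turn.

Lengths come next. The path opens with H8-C8 measuring 1.10 Å at the reactant end of the path and C7-Se2 measuring 2.06 Å. The saddle point has 1.35 Å for H8-O3 and 1.28 Å for H8-C8 and 2.61 Å for C7-Se2 at the transition state. For the new bond, the path closes with H8-O3 measuring 0.98 Å at the product end of the path.

What moves at the saddle point? It carries a single imaginary frequency of 778i cm-1. H8-O3 makes up 58% of the stretching of the three forming and breaking bonds in the imaginary mode, and H8-C8 makes up 41% of the stretching of the three forming and breaking bonds in the imaginary mode. C7-Se2 makes up 1% of the stretching of the three forming and breaking bonds in the imaginary mode.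

Now I need bond orders and charges. By bond order is meant the Wiberg bond order in the IAO basis, by charge the IAO charge, at B3LYP-D3(BJ)/def2-SVP. I settle the question about H8. Along the path H8-C8 and H8-O3 change together. H8-C8 and H8-O3 are about equally far along at the transition state.

How far has each bond come? The saddle point shows H8-O3 with a bond order of 0.35 at the transition state, H8-C8 with a bond order of 0.54 and C7-Se2 with a bond order of 0.38. The ring bond stands at C8-C7 with a bond order of 1.27. H8-O3 has covered 41% of the way to its product bond order, and H8-C8 has covered 43% of the way to its product bond order. C7-Se2 has covered 52% of the way to its product bond order.

Where does the saddle point lie between the two ends? The transition state is central, and the three forming and breaking bonds have made 45% of their change in bond order on average at the transition state. Does the path break into stages? The path runs in one stage.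

Now the charge. I compare the selenium atom at both points, and it shows a charge of 1.03 e on Se2 at the reactant end of the path and a charge of 0.64 e on Se2 at the transition state. The oxygen shows a charge of -0.88 e on O3 at the reactant end of the path and a charge of -0.73 e on O3 at the transition state.

Only now do I turn to the cost. Unless something else is named, an energy here is an electronic energy at ωB97M-V/def2-TZVP on geometries from B3LYP-D3(BJ)/def2-SVP in the gas phase and a barrier is counted from the reactant at its lowest located minimum. The calculation puts the climb at a 27.5 kcal/mol barrier at ωB97M-V/def2-TZVP//B3LYP-D3(BJ)/def2-SVP in the gas phase, in electronic energy, above the reactant at its lowest located minimum. And where does the step end? It closes, in the calculation, with a 0.0 kcal/mol reaction energy at ωB97M-V/def2-TZVP//B3LYP-D3(BJ)/def2-SVP in the gas phase, in electronic energy, between the separate, relaxed molecules of the two sides.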